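`F[C:2]([CH:6]=[CH2:7])=[CH2:9].CO/[CH:3]=[CH:8]/C=O`

Two bonds have to be made, and each joins a carbon of one molecule to a carbon of the other: C7-C3 forms at one end of a four-carbon chain, and C9-C8 forms at its other end. No bond has to be broken outright. Three double bonds give up one of their two links: C7-C6 drops to a single bond, C2-C9 drops to a single bond, and C3-C8 drops to a single bond, while C6-C2 rises to a double bond. The whole change, as drawn, is `F[C:2]([CH:6]=[CH2:7])=[CH2:9].CO/[CH:3]=[CH:8]/C=O>>CO[C@@H:3]1[CH2:7][CH:6]=[C:2](F)[CH2:9][C@H:8]1C=O`.

One partner is the diene `F[C:2]([CH:6]=[CH2:7])=[CH2:9]`, with four carbons in a row: C9, C2, C6 and C7. Its two ends, C7 and C9, are methylene carbons, each with two hydrogens. C6 carries one hydrogen. C2 carries the fluorine, the one substituent on the chain, and stands directly beside the reacting end C9.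

The other partner is the alkene `CO/[CH:3]=[CH:8]/C=O`. Its two double-bonded carbons, C3 and C8, each carry one hydrogen and one group. C3 bears a methoxy group, joined through its oxygen. C8 bears a formyl group, joined through the carbonyl carbon. The two groups stand on opposite sides of the double bond.

At the transition state the reacting atoms form a ring of six atoms, exo, with the diene s-cis.

The product is `CO[C@@H:3]1[CH2:7][CH:6]=[C:2](F)[CH2:9][C@H:8]1C=O`, a six-membered carbon ring that runs C3, C7, C6, C2, C9, C8 and back to C3. Its one ring double bond lies between C6 and C2, and the fluorine stays on C2, on that double bond. The methoxy group stays on C3 and the formyl group on C8, so these two groups sit on neighbouring ring carbons. C9 stands between the fluorine-bearing C2 and the formyl-bearing C8.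

For this reaction's class there is a card, counted over 50 reactions that we computed ourselves; as drawn, each is a Diels-Alder reaction, and each has a path that joins its two ends; all of them are computed here along the path that puts the dienophile's carbonyl, cyano or nitro group exo (away from the diene's inner carbons) and places the carbon that bears it 1,3 to the diene's substituted carbon on the new ring, and pair a 2-substituted open-chain diene with an (E)-1,2-disubstituted alkene. Energies are electronic energies at ωB97M-V/def2-TZVP//B3LYP-D3(BJ)/def2-SVP in the gas phase; a barrier counts from the separated molecules. The card's median barrier is 19.4 kcal/mol, and eight of ten of its barriers lie between 16.4 kcal/mol and 24.2 kcal/mol. How far such an estimate carries, the members show: left out in turn and given the median of the others, they are missed by 2.6 kcal/mol on the mean; for 54% of them the estimate lies within two kcal/mol. Left out in its turn, this reaction is given 19.3 kcal/mol. Computed for this reaction itself, the barrier is 26.0 kcal/mol. That lies over the upper end of the span of the card's middle eight tenths. The estimate came out 6.7 kcal/mol too low, a miss larger than the card's mean error of 2.6 kcal/mol. At the saddle point, C7-C3 measures 2.07 Å to 2.18 Å in eight of ten of the card's reactions, 2.13 Å by the card's estimate and 1.98 Å in the calculation; C9-C8 measures 2.26 Å to 2.47 Å in eight of ten of the card's reactions, 2.38 Å by the card's estimate and 2.42 Å in the calculation. As judged by how far its bonds have changed, the saddle point is central.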